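The forecaster could see the structures, the bonds that change, the level and the medium. It could not see a single number from the calculation. I start where it started, with the step as drawn: `C/[N:7]=[CH:8]/[O:2][C:9](=O)C1CCCC1>>C[N:7]([CH:8]=[O:2])[C:9](=O)C1CCCC1`.

As drawn, from left to right, this step is a Mumm rearrangement.

I read the left side. N7 carries a methyl group and a double bond to C8. C8 carries one hydrogen and O2. O2 links C8 to the carbonyl carbon C9, and C9 bears a cyclopentyl ring. Now the right side. N7 holds the methyl group, C8 and C9, and C8 is a formyl carbon. So the acyl group has moved from O2 to N7. I list the changes. N7-C9 forms. O2-C9 breaks. C8-O2 rises to a double bond. C8-N7 drops to a single bond.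

Now the forecaster's line of thought. The forecaster reasoned that the acyl group would shift in one move. It pictured N7, C8, O2 and C9 closed into a single ring at the transition state. It expected the imidate nitrogen to be a reasonable nucleophile toward C9. The forecaster thought that ring should suffer poor orbital overlap and compressed angles. It expected these to cost energy, although the product should lie below the reactant. Both bonds to C9 should be long at the transition state, with N7-C9 a little longer than O2-C9. The forecaster judged the transition state central, with the two bonds balanced.

Now the calculation. The level is ωB97M-V/def2-TZVP//B3LYP-D3(BJ)/def2-SVP in the gas phase and the energies are given in electronic energy, unless something else is named; a barrier is counted from the reactant at its lowest located minimum. I start at the saddle point, which has a single imaginary frequency of 360i cm-1.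

How high is the climb? The barrier in electronic energy above the reactant at its lowest located minimum in the gas phase, always with the saddle point and the minima on both sides as optimised at B3LYP-D3(BJ)/def2-SVP, comes to 19.2 kcal/mol at B3LYP-D3(BJ)/def2-SVP, 20.7 kcal/mol at ωB97X-D/6-311+G(d,p), 21.6 kcal/mol at ωB97X-D/def2-SVP, 21.0 kcal/mol at ωB97X-D/def2-TZVP and 21.1 kcal/mol at ωB97M-V/def2-TZVP. The blind forecast of 30.0 kcal/mol for the barrier in electronic energy above the reactant at its lowest located minimum at ωB97M-V/def2-TZVP//B3LYP-D3(BJ)/def2-SVP in the gas phase came out 8.9 kcal/mol too high.

Now the medium. Going from the gas phase to the SMD (solvation model based on density) continuum model of acetonitrile at B3LYP-D3(BJ)/def2-SVP, in electronic energy, moves the barrier, counted from the reactant at its lowest located minimum, by 0.9 kcal/mol, which counts as about the same. One more medium. Going from the gas phase to a conductor-like polarizable continuum model of toluene at B3LYP-D3(BJ)/def2-SVP, in electronic energy, moves the barrier, counted from the reactant at its lowest located minimum, by 0.3 kcal/mol, which counts as about the same.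

I settle the energy of the whole step. The two sides stand at a reaction energy of -18.7 kcal/mol in electronic energy between the separate, relaxed molecules of the two sides at ωB97M-V/def2-TZVP//B3LYP-D3(BJ)/def2-SVP in the gas phase.

Back to the saddle point and the forming bond. I measure N7-C9 at 1.93 Å at the transition state. The forecast of 1.95 Å for N7-C9 came out 0.02 Å too long, which counts as a hit. The path runs on to N7-C9 at 1.42 Å at the product end of the path.

Now the breaking bond, with O2-C9 at 1.40 Å at the reactant end of the path. Next comes O2-C9 at 1.81 Å at the transition state. The forecast of 1.85 Å for O2-C9 came out 0.04 Å too long, which counts as a hit.

Lengths alone do not finish the job, so I turn to bond orders. By bond order is meant the Wiberg bond order in the IAO basis, by charge the IAO charge, at B3LYP-D3(BJ)/def2-SVP. At C9 I read a bond order of 0.40 for N7-C9 at the transition state and a bond order of 0.44 for O2-C9. Around C8 I read a bond order of 1.34 for C8-O2 and a bond order of 1.59 for C8-N7.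

The charges come next. O2 has a charge of -0.32 e on O2 at the reactant end of the path and then a charge of -0.44 e on O2 at the transition state. N7 has a charge of -0.32 e on N7 at the reactant end of the path and then a charge of -0.29 e on N7 at the transition state.

What moves in the imaginary mode? N7-C9 makes up 40% of the stretching of the two forming and breaking bonds in the imaginary mode. The other bond completes the motion: O2-C9 makes up 60% of the stretching of the two forming and breaking bonds in the imaginary mode.

Last question: where on the path does the saddle point sit? N7-C9 has covered 38% of the way to its product bond order at the transition state. O2-C9 has covered 54% of the way to its product bond order. The two forming and breaking bonds have made 46% of their change in bond order on average. I also note a synchronicity of 0.82 at the transition state. The blind forecast that the transition state would be central holds: the transition state is central.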